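What do the drawn structures alone say? In `C[C-:2](C)/[O+:7]=[N:3]\O` the carbon C2 carries two methyl groups and a formal negative charge, and it is bonded to O7, which carries a formal positive charge and is drawn with a double bond to N3. N3 in turn bears a hydroxyl group. The partner `C#[CH:1]` is an alkyne whose carbon C1 holds the hydrogen H1. In the product `C#[C:1][C:2](C)(C)[O:7][NH:3]O` the ethynyl group sits on C2 and the former H1 sits on N3, and the formal charges are gone.

Which bonds must change for that? C2-C1 forms, N3-H1 forms, and C1-H1 breaks, all within the same step.

Before any energy is quoted, what has to be known is the convention: barriers are counted from the separated molecules; unless something else is named they are given in electronic energy, in the gas phase, at B3LYP-D3(BJ)/def2-SVP. The saddle point and the minima on both sides were optimised at B3LYP-D3(BJ)/def2-SVP; every other level is a single point on those structures.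

How far does the number depend on the level named with it? Taking the other levels in turn, going from B3LYP-D3(BJ)/def2-SVP to M06-2X/def2-TZVP//B3LYP-D3(BJ)/def2-SVP, in electronic energy in the gas phase, raises the barrier, counted from the separated molecules, by 2.1 kcal/mol. For the next level the same question is put, and going from B3LYP-D3(BJ)/def2-SVP to ωB97M-V/def2-TZVP//B3LYP-D3(BJ)/def2-SVP, in electronic energy in the gas phase, raises the barrier, counted from the separated molecules, by 1.5 kcal/mol.

And how high is the barrier itself at each of the three levels? Here the calculation finds that, with the saddle point and the minima on both sides kept as optimised at B3LYP-D3(BJ)/def2-SVP, the barrier in electronic energy above the separated molecules in the gas phase comes to 4.9 kcal/mol at B3LYP-D3(BJ)/def2-SVP, 7.0 kcal/mol at M06-2X/def2-TZVP and 6.4 kcal/mol at ωB97M-V/def2-TZVP.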